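The groups at the reacting atoms can be read straight from the drawn reaction, `CC(Cl)=[C:7]=[O:4].CO[C:3](C)=[C:1]=O>>CO[C@@:3]1(C)/[C:7](=C(\C)Cl)[O:4][C:1]1=O`. In `CO[C:3](C)=[C:1]=O`, C3 carries a methoxy group and a methyl group and is doubly bonded to C1, and C1 is doubly bonded in turn to an unlabelled oxygen. In `CC(Cl)=[C:7]=[O:4]`, C7 is doubly bonded to O4 on one side and, on the other, to a carbon that bears a chlorine atom and a methyl group. C7 and C1 each carry two double bonds and stand at the centre of their molecules. The methoxy group stands directly on a reacting atom, C3, and the chlorine atom stands on the neighbour of a reacting atom, C7. As drawn, from left to right, this step is a [2+2] cycloaddition of two ketenes to a 4-alkylidene beta-lactone (the diketene type).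

Two bonds form, and each joins an atom of one ketene to an atom of the other. C3-C7 forms between the substituted end of the ketene bearing the methoxy group and the central carbon of the ketene bearing the chlorine atom. C1-O4 forms between the central carbon of the ketene bearing the methoxy group and the oxygen of the ketene bearing the chlorine atom. C3-C1 drops to a single bond, and C7-O4 drops to a single bond. The double bond from C1 to its unlabelled oxygen stays in place and becomes the lactone carbonyl. The double bond from C7 to the carbon bearing chlorine and methyl also stays in place and now stands outside the ring. In the product, `CO[C@:3]1(C)[C:1](=O)[O:4]/[C:7]1=C(/C)Cl`, the atoms C3, C7, O4 and C1 make up a four-membered ring. C3 is now a saturated ring carbon with four different neighbours: the methoxy oxygen, the methyl carbon, C7 and C1. O4 links C7 and C1 as the ring oxygen, and C1 is bonded to C3, to O4 and to the carbonyl oxygen. How far a bond has come means the share that it has made of its change in Wiberg bond order between the path's two ends; energies are electronic, at B3LYP-D3(BJ)/def2-SVP, in the gas phase, counted from the complex of the two partners. The barrier comes to 17.0 kcal/mol, the reaction energy to -37.4 kcal/mol. The saddle point has C3-C7 at 1.97 Å (bond order 0.41) and C1-O4 at 2.38 Å (bond order 0.12). 27%: so far, on the mean, the two forming bonds have come at the saddle point; over 251 steps of the class, computed alike, the median is 33%, and the middle eight tenths run from 26% to 44%: this step lies at the lower edge of that span, within a point of its end. Halved at the median of their reaction energies, -30.8 kcal/mol, these steps show a median of 28% at the saddle points of the more downhill half and of 39% in the other half: in this class the bonds have come less far at the saddle points of the more downhill steps; this step is of the more downhill half. Its class beside two others computed alike, in the order of their median reaction energies; each gives that median and the median of how far the bonds have come at the saddle points: an epoxidation of an alkene by a peracid (the Prilezhaev reaction), 120 steps: -52.6 kcal/mol, 28%; this step's class, 251 steps: -30.8 kcal/mol, 33%; a Diels-Alder reaction of an azine with an alkene, 210 steps: -7.0 kcal/mol, 42%. In 97 of every 100 steps of this step's class the bond that stands in C3-C7's place is further along at the saddle point than the one in C1-O4's, in 0 the other way round; in 3 the two are level or no call can be made; in this step C3-C7 is the further along. A next step of this step's class has 11 points to allow for around the class's median: eight of ten or more of its steps keep within that; less far the more downhill that next step is. At the more reliable ωB97M-V/def2-TZVP the median reaction energy for the Diels-Alder reaction of an azine with an alkene would be about -13 kcal/mol in place of -7.0 kcal/mol.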